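Which bonds have to be made and broken in `FC(F)(F)O[C:3]1=[CH:2][C:5](=[O:10])[C:6](=[O:7])[O:8]1>>FC(F)(F)O[C:3]([CH:2]=[C:5]=[O:10])=[O:8].[C-:6]#[O+:7]`? The step drawn here, read from left to right, is a loss of carbon monoxide from a furan-2,3-dione to an alpha-oxoketene. Two bonds have to break, O8-C6 and C6-C5, and C6 is the atom common to both. No bond forms between atoms that stand apart in the reactant. The reactant is a five-membered ring of C3, C2, C5, C6 and O8. C3 and C2 share the ring's carbon-carbon double bond; C3 bears a trifluoromethoxy group as well as the ring oxygen O8, and C2 bears one hydrogen. C5 is a ketone carbon with O10, and C6 is a carbonyl carbon with O7, bonded to O8 on its other side. C6 leaves with O7 as carbon monoxide, and C6-O7 rises to a triple bond. The ring opens at O8, where O8-C3 rises to a double bond and C2-C3 drops to a single bond. C5-C2 rises to a double bond. In the open chain C3 is the carbonyl carbon of an ester, holding O8 and the trifluoromethoxy group, and C5 has two neighbours, C2 and O10, as the ketene carbon. Every structure stays as optimised in the gas phase; a solvent model changes the energy alone; one level serves throughout, B3LYP-D3(BJ)/def2-SVP, and the energies are electronic; the zero of every barrier is the reactant at its lowest located minimum. This step's barrier stands at 15.8 kcal/mol in the gas phase and at 18.1 kcal/mol in a conductor-like polarizable continuum model of acetonitrile; the shift with the change of medium is +2.3 kcal/mol. Looking at all 368 counted steps of this class, the same change of medium shifts the barrier by +3.1 kcal/mol in the median, and by +1.8 kcal/mol to +3.7 kcal/mol in eight of ten; this step is one of the counted; it lies within that span. Should a further step of the class come up, the estimate of the barrier in the conductor-like model of acetonitrile is the value in the gas phase plus 3.1 kcal/mol, plus or minus 1.3 kcal/mol, the span's greatest distance from the median; no error of a continuum model is in that margin, only the spread of the shift. Carried out on this step, the rule gives 15.8 kcal/mol plus 3.1 kcal/mol, that is 18.9 kcal/mol; in the conductor-like model of acetonitrile the calculation finds 18.1 kcal/mol; the two lie 0.8 kcal/mol apart, inside the margin; with nothing added the gap would be 2.3 kcal/mol.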